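`C/[N:6]=[CH:3]/[CH:5]=[CH:9]\[O:7][C:4](=O)c1ccccc1Cl`

Of N6-C4 and O7-C4 in `C/[N:6]=[CH:3]/[CH:5]=[CH:9]\[O:7][C:4](=O)c1ccccc1Cl>>C[N:6](/[CH:3]=[CH:5]\[CH:9]=[O:7])[C:4](=O)c1ccccc1Cl`, which has to be made and which has to be broken?

As drawn, from left to right, this step is a 1,5-shift of an acyl group from oxygen to nitrogen. N6-C4 forms, and O7-C4 breaks. Those two bonds are all that is made and broken; the other four changes are changes of bond order.

What is the reactant? It is an open chain of five atoms, N6, C3, C5, C9 and O7, with a methyl group on N6 at one end and an acyl group on O7 at the other. N6 is an imine nitrogen, doubly bonded to C3. C3 and C5 are joined by a single bond, C5 and C9 by a double bond, and each of these three carbons bears one hydrogen. C9 carries O7, the single-bonded oxygen of an enol ester.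

What sits at C4? C4 is a carbonyl carbon: besides O7 it holds its own doubly bonded oxygen and a six-membered benzene ring. That ring carries a chlorine on the carbon next to the one bound to C4.

How are the double bonds drawn? Across the C5-C9 double bond, C3 and O7 stand cis; across the N6-C3 double bond, the methyl group and C5 stand trans.

What is new in the product? N6-C3 drops to a single bond, C3-C5 rises to a double bond, C5-C9 drops to a single bond, and C9-O7 rises to a double bond. N6 now bears the methyl group, C3 and C4, as the nitrogen of a tertiary amide. C9 and O7 form an aldehyde group, and across the new double bond between C3 and C5, N6 and C9 stand cis.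

Electronic energies in the gas phase, barriers from the reactant at its lowest located minimum; both levels on geometries from B3LYP-D3(BJ)/def2-SVP.

This step's barrier is 9.2 kcal/mol at B3LYP-D3(BJ)/def2-SVP and 11.7 kcal/mol at B3LYP-D3(BJ)/def2-TZVP: it moves by +2.5 kcal/mol. Over 96 steps of the class, computed alike, that change has a median of +1.9 kcal/mol; its middle eight tenths run from +0.8 kcal/mol to +2.5 kcal/mol: this step lies at the upper edge of that span. Add the class's median to a barrier at B3LYP-D3(BJ)/def2-SVP: in eight of ten or more of these steps the sum lay within 1.1 kcal/mol of the barrier at B3LYP-D3(BJ)/def2-TZVP; on a next step of the class allow for as much. This step's own sum, 11.1 kcal/mol, misses its barrier at B3LYP-D3(BJ)/def2-TZVP by 0.6 kcal/mol: within the allowance; taken as it is, the barrier at B3LYP-D3(BJ)/def2-SVP misses that at B3LYP-D3(BJ)/def2-TZVP by 2.5 kcal/mol; this step is one of the 96 steps counted.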